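In `CO[C:5]1=[C:4](C)[C@H:1]2[C:9](=O)[O:8][C@@H:6]1[CH:10]=[C:7]2C(F)(F)F>>O=[C:9]=[O:8].CO[c:5]1[cH:6][cH:10][c:7](C(F)(F)F)[cH:1][c:4]1C`, the bridgehead C1 carries a hydrogen, the carbonyl carbon C9 and the ring neighbours C4 and C7, while the bridgehead C6 carries a hydrogen, the ring oxygen O8 and the ring neighbours C5 and C10. Beside these reacting atoms, C4 bears a methyl group, C5 a methoxy group and C7 a trifluoromethyl group. C4 and C5 are joined by a double bond, as are C7 and C10, and all four lie in the six-membered carbocycle that also holds C1 and C6. The lactone bridge through C9 and O8 spans C1 and C6.

As drawn, from left to right, this step is a retro-Diels-Alder loss of carbon dioxide from the bicyclic adduct of a 2-pyrone and an alkyne.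

The bonds that break are C1-C9 and C6-O8: the bridge leaves as carbon dioxide, and the carbocycle ends as a benzene ring with the methoxy, methyl and trifluoromethyl groups in place. From the structures one would expect a new benzene ring and a very stable small molecule to drive the step energetically toward the products. The forecaster reasoned that the saddle point should already enjoy part of the stabilization of the incoming ring. It reasoned that C6-O8 should be weaker than a carbon-carbon bond, and that both points should ease the climb.

How high is the saddle point, then? Unless something else is named, an energy here is an electronic energy at ωB97M-V/def2-TZVP on geometries from B3LYP-D3(BJ)/def2-SVP in the gas phase, and a barrier is counted from the reactant at its lowest located minimum. The calculation gives a 20.9 kcal/mol barrier in electronic energy above the reactant at its lowest located minimum at ωB97M-V/def2-TZVP//B3LYP-D3(BJ)/def2-SVP in the gas phase. Concerning the height of this climb, the blind forecast of 27.0 kcal/mol for the barrier in electronic energy above the reactant at its lowest located minimum at ωB97M-V/def2-TZVP//B3LYP-D3(BJ)/def2-SVP in the gas phase came out 6.1 kcal/mol too high.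

The same saddle point carries other numbers once the energy is of another kind. Zero-point energy enters first, and the climb comes out as a 19.1 kcal/mol barrier in electronic energy with zero-point energy above the reactant at its lowest located minimum at ωB97M-V/def2-TZVP//B3LYP-D3(BJ)/def2-SVP in the gas phase. Enthalpy brings a 19.3 kcal/mol barrier in enthalpy above the reactant at its lowest located minimum at ωB97M-V/def2-TZVP//B3LYP-D3(BJ)/def2-SVP in the gas phase. Free energy comes next, with an 18.7 kcal/mol barrier in free energy (harmonic, 1 atm) above the reactant at its lowest located minimum at ωB97M-V/def2-TZVP//B3LYP-D3(BJ)/def2-SVP in the gas phase. Changing the standard state brings an 18.7 kcal/mol barrier in free energy (harmonic, 1 M) above the reactant at its lowest located minimum at ωB97M-V/def2-TZVP//B3LYP-D3(BJ)/def2-SVP in the gas phase. The treatment of low modes after Grimme gives each vibration an entropy between that of a harmonic oscillator and that of a free rotor, closer to the rotor the softer the vibration, while zero-point energy and enthalpy stay harmonic. This treatment yields an 18.9 kcal/mol barrier in free energy (low modes after Grimme, 1 atm) above the reactant at its lowest located minimum at ωB97M-V/def2-TZVP//B3LYP-D3(BJ)/def2-SVP in the gas phase. Its counterpart at the other standard state is an 18.9 kcal/mol barrier in free energy (low modes after Grimme, 1 M) above the reactant at its lowest located minimum at ωB97M-V/def2-TZVP//B3LYP-D3(BJ)/def2-SVP in the gas phase.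

What remains is where the step leads. The path closes with a reaction energy of -51.1 kcal/mol in electronic energy between the minima at the two ends of the path at ωB97M-V/def2-TZVP//B3LYP-D3(BJ)/def2-SVP in the gas phase. The geometry level offers a reaction energy of -56.2 kcal/mol in electronic energy between the minima at the two ends of the path at B3LYP-D3(BJ)/def2-SVP in the gas phase. The separated products show a reaction energy of -47.4 kcal/mol in electronic energy between the separate, relaxed molecules of the two sides at ωB97M-V/def2-TZVP//B3LYP-D3(BJ)/def2-SVP in the gas phase. The blind forecast of -45.0 kcal/mol for the reaction energy in electronic energy between the separate, relaxed molecules of the two sides at ωB97M-V/def2-TZVP//B3LYP-D3(BJ)/def2-SVP in the gas phase came out 2.4 kcal/mol too high.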